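I look at what sits on the reacting atoms in `C[N-:9][N+:5]#[C:2]C(F)(F)F.CCOC[C:7]#[CH:3]>>CCOC[c:7]1[c:2](C(F)(F)F)[n:5][n:9](C)[cH:3]1`. C2 carries the trifluoromethyl group. N9 carries a methyl group. N5 stands between them and has the formal plus charge, and N9 has the formal minus charge. On the other molecule, C7 carries the ethoxymethyl group and C3 carries a hydrogen. The step drawn here, read from left to right, is a 1,3-dipolar cycloaddition of a nitrile imine to an alkyne. Two bonds form: C2-C7 and N9-C3. The product has a ring of five atoms: C2, N5, N9, C3 and C7.

What should the climb cost? The forecaster reasoned that the trifluoromethyl group makes this partner a reactive one. It reasoned that C2 meeting the substituted carbon should carry a regiochemical penalty. The forecaster concluded that the barrier would come from that ease set against that penalty. And the overall step? The forecaster reasoned that two pi bonds would be traded for two sigma bonds. It expected the high-energy dipole to be consumed and a pyrazole ring to be created. That should make a downhill step.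

Now I need a number. The level is ωB97M-V/def2-TZVP//B3LYP-D3(BJ)/def2-SVP in the gas phase, the energies are given in electronic energy and a barrier is counted from the separated molecules, unless something else is named. I begin with the bare electronic energy. The calculation gives an 8.3 kcal/mol barrier at ωB97M-V/def2-TZVP//B3LYP-D3(BJ)/def2-SVP in the gas phase, in electronic energy, above the separated molecules. The blind forecast of 13.0 kcal/mol for the barrier in electronic energy above the separated molecules at ωB97M-V/def2-TZVP//B3LYP-D3(BJ)/def2-SVP in the gas phase lies 4.7 kcal/mol over the calculated value.

I now walk through the kinds of energy, one at a time. Next I reach a 9.0 kcal/mol barrier at ωB97M-V/def2-TZVP//B3LYP-D3(BJ)/def2-SVP in the gas phase, in electronic energy with zero-point energy, above the separated molecules. After that I have an 8.7 kcal/mol barrier at ωB97M-V/def2-TZVP//B3LYP-D3(BJ)/def2-SVP in the gas phase, in enthalpy, above the separated molecules. The free energy of activation is the difference in free energy between the saddle point and the separated molecules, at a stated temperature and standard state. Here the climb comes out as a 21.8 kcal/mol barrier at ωB97M-V/def2-TZVP//B3LYP-D3(BJ)/def2-SVP in the gas phase, in free energy (harmonic, 1 atm), above the separated molecules. I change the standard state and find a 19.9 kcal/mol barrier at ωB97M-V/def2-TZVP//B3LYP-D3(BJ)/def2-SVP in the gas phase, in free energy (harmonic, 1 M), above the separated molecules. I go back and change the low modes, and I find a 22.7 kcal/mol barrier at ωB97M-V/def2-TZVP//B3LYP-D3(BJ)/def2-SVP in the gas phase, in free energy (low modes after Grimme, 1 atm), above the separated molecules. With both changes I settle on a 20.8 kcal/mol barrier at ωB97M-V/def2-TZVP//B3LYP-D3(BJ)/def2-SVP in the gas phase, in free energy (low modes after Grimme, 1 M), above the separated molecules.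

Now I hold the geometries still and change the method. The barrier in electronic energy above the separated molecules in the gas phase, always with the saddle point and the minima on both sides as optimised at B3LYP-D3(BJ)/def2-SVP, comes to 3.4 kcal/mol at B3LYP-D3(BJ)/def2-SVP, 7.0 kcal/mol at B3LYP-D3(BJ)/def2-TZVP, 5.7 kcal/mol at M06-2X/6-31G(d), 9.9 kcal/mol at M06-2X/def2-TZVP and 8.3 kcal/mol at ωB97M-V/def2-TZVP.

Solvent comes last. I take two media. At B3LYP-D3(BJ)/def2-SVP, in electronic energy, a conductor-like polarizable continuum model of acetonitrile in place of the gas phase raises the barrier, counted from the separated molecules, by 1.9 kcal/mol. For the second medium, at B3LYP-D3(BJ)/def2-SVP, in electronic energy, a conductor-like polarizable continuum model of toluene in place of the gas phase raises the barrier, counted from the separated molecules, by 1.1 kcal/mol.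

That leaves the place where the step leads. I write down a -114.3 kcal/mol reaction energy at ωB97M-V/def2-TZVP//B3LYP-D3(BJ)/def2-SVP in the gas phase, in electronic energy, between the minima at the two ends of the path. I also have a -118.8 kcal/mol reaction energy at ωB97M-V/def2-TZVP//B3LYP-D3(BJ)/def2-SVP in the gas phase, in electronic energy, between the separate, relaxed molecules of the two sides. The blind forecast of -76.0 kcal/mol for the reaction energy in electronic energy between the separate, relaxed molecules of the two sides at ωB97M-V/def2-TZVP//B3LYP-D3(BJ)/def2-SVP in the gas phase lies 42.8 kcal/mol over the calculated value.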